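On the pyrone ring of `O=c1o[cH:8][cH:6][cH:2][cH:3]1`, C8 carries the ring oxygen and C3 sits next to the carbonyl carbon, with C6 and C2 lying between them. On the alkyne `CC(C)(C)[C:4]#[CH:1]`, C4 carries the tert-butyl group and C1 carries a single hydrogen. As drawn, the two give `CC(C)(C)[C:4]1=[CH:1][C@@H:8]2OC(=O)[C@H:3]1[CH:2]=[CH:6]2`. Two bonds form, C3-C4 and C8-C1. The carbonyl group and the ring oxygen stay in place in the product, where they bridge C3 and C8. The drawn product has a double bond at C2-C6 and another at C4-C1.

The step drawn here, read from left to right, is a Diels-Alder reaction of a 2-pyrone with an alkyne.

The forecaster reasoned, mistakenly, that the ring oxygen would donate into C8 and make it the more nucleophilic end of the ring; the oxygen's donation in fact makes C3 the more nucleophilic end. It reasoned, also mistakenly, that C3 would be the electron-poor end next to the carbonyl; the electron-poor end is C8. The forecaster thought C4 would be the more hindered alkyne carbon, and it thought C1 would be open to attack by C8. The forecaster concluded that C8-C1 would change before C3-C4 along the path. The forecaster judged that this difference would stop short of splitting the path, so it expected a single stage with no intermediate. The forecaster assumed that neither partner was strongly polarized, and it expected a transition state midway between the two ends. The forecaster reasoned that the barrier would come from an unactivated alkyne and from a ring that would have to sacrifice delocalization.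

Two conventions come next. Unless something else is named, an energy here is an electronic energy at B3LYP-D3(BJ)/def2-SVP in the gas phase, and a barrier is counted from the complex of the two partners. By bond order is meant the Wiberg bond order in the IAO basis, by charge the IAO charge.

Watch the atoms C3, C4, C8 and C1 on the climb. 26% into the stretch of the path in which the bonds change, the electronic energy at B3LYP-D3(BJ)/def2-SVP in the gas phase stands at 24.8 kcal/mol above the complex of the two partners; C3-C4 is 2.55 Å long (bond order 0.15), C8-C1 is 2.25 Å long (0.23).

Where does the transition state lie? The transition state lies at 38% of the stretch of the path in which the bonds change. The blind forecast that the transition state would be central does not hold: the two forming bonds have made 33% of their change in bond order at the transition state, on average: by that measure (under 40% early, over 60% late) it is early; where it lies on the way, in per cent of the stretch, is another measure.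

Do the two forming bonds change together or one after the other? The blind forecast that C8-C1 would change before C3-C4 along the path has the numbers leaning its way: they put C8-C1 ahead, though not by enough on every measure for a firm call.

How high is the transition state? The calculation gives a barrier of 29.0 kcal/mol in electronic energy above the complex of the two partners at ωB97M-V/def2-TZVP//B3LYP-D3(BJ)/def2-SVP in the gas phase. The path's own figure is a barrier of 26.6 kcal/mol in electronic energy above the complex of the two partners at B3LYP-D3(BJ)/def2-SVP in the gas phase. The blind forecast of 27.0 kcal/mol for the barrier in electronic energy above the complex of the two partners at B3LYP-D3(BJ)/def2-SVP in the gas phase was 0.4 kcal/mol too high, which counts as a hit.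

Now the shape of the path as a whole. The blind forecast that the path would run in one stage holds: the path runs in one stage.

Back to C3-C4 and C8-C1 on the far side of the transition state. 76% into the stretch of the path in which the bonds change, the electronic energy at B3LYP-D3(BJ)/def2-SVP in the gas phase stands at 1.6 kcal/mol above the complex of the two partners; C3-C4 is 2.03 Å long (bond order 0.71), C8-C1 is 1.64 Å long (0.90).

At 76% of that stretch the path is not yet at its end: the energy there lies 31.3 kcal/mol above the minimum at the product end of the path. The step as a whole comes with a -29.7 kcal/mol reaction energy in electronic energy between the minima at the two ends of the path at B3LYP-D3(BJ)/def2-SVP in the gas phase.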